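How high is the barrier when the open carbon of this pyridine ring closes onto its own allyl group, and where does the step end? Here is the reaction as drawn: `c1(OCC)c(O)c(/C=N/c2ncc[c:7]c2OC[CH:6]=[CH2:5])cc(c1)Br>>n1c(c2[c:7](cc1)[CH2:5][CH:6]CO2)/N=C/c1cc(Br)cc(OCC)c1O`. The reaction is a six-membered ring closure by an aryl radical on an allyl group.

Reading the drawing: C7 is the ring carbon with the open valence and no hydrogen. One neighbour of C7 is the ring carbon carrying the allyl oxygen. C5 is the terminal methylene of the allyl group, C6 is the carbon next to it, and one methylene separates C6 from the oxygen. One bond forms, C5-C7, and C5-C6 becomes a single bond. No bond is drawn as breaking. In the product the open valence sits on C6. The imine nitrogen stands on the next ring carbon beyond the oxygen-bearing one, and the imine links to a phenol ring carrying bromine and an ethoxy group.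

What do I want from the transition state? How long is C5-C7 there, and how much has C5-C6 stretched?

For reference, the double bond of the allyl group shows C5-C6 at 1.32 Å at the reactant end. The computation returns C5-C7 measuring 2.31 Å at the saddle, alongside C5-C6 measuring 1.35 Å at the saddle point. The optimised ring has a C5-C7 distance of 1.51 Å at the path's product end, beside C5-C6 at 1.48 Å at the end of the path.

Now the energies: gas-phase free energy (298 K and 1 atm, Grimme's treatment of low modes) is meant, counted from the starting minimum. The source of the coordinates and energies is OrbMol v2, which is a neural network potential.

So how high is it? The ring closure comes with a barrier of 8.1 kcal/mol. And the energy balance of the whole step? Closing the ring comes with a reaction energy of -36.8 kcal/mol between the path's two minima. The barrier belongs to one initial conformer. The potential was trained to match ωB97M-V in def2-TZVPD.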